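`C[Se@@:4](=[O:5])[CH2:7]/[CH:8]=[CH:6]/C1CC1`

Start with the drawing, the groups at the reacting atoms: Se4 carries a methyl group and O5, C7 is a methylene carbon on Se4, and C6 carries a cyclopropyl group and one hydrogen: `C[Se@@:4](=[O:5])[CH2:7]/[CH:8]=[CH:6]/C1CC1>>C[Se:4][O:5][C@H:6](C1CC1)[CH:8]=[CH2:7]`.

As drawn, from left to right, this step is a [2,3]-sigmatropic rearrangement of an allylic sulfoxide or selenoxide (the Mislow-Evans type).

Reactant, read slowly. It is a selenoxide: Se4 is bonded to the methyl carbon, to O5 by a double bond, and to C7, and the selenium is drawn with a defined configuration. C7 holds two hydrogens and is joined to C8. C8 holds one hydrogen and a double bond to C6. That double bond is drawn trans, with C7 at C8 and the cyclopropyl group at C6 on opposite sides. Walking along the bonds from O5 to C6 takes four of them: Se4-O5, C7-Se4, C8-C7 and C6-C8. Each of these four changes in this step, and O5 and C6, the two ends of that walk, become bonded.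

So C6-O5 forms as the new bond, and C7-Se4 breaks. Se4-O5 drops to a single bond. C6-C8 drops to a single bond. C8-C7 rises to a double bond. At the saddle point the reacting atoms Se4, O5, C6, C8 and C7 form a ring of five atoms. The methyl group on Se4 and the three-membered ring on C6 are drawn unchanged on both sides.

New in the product: C6 now bears O5, the cyclopropyl group, one hydrogen and C8, and it is drawn as a stereocentre. Selenium now bears just the methyl group and O5, and C7 is a methylene end.

Both barriers count from the reactant at its lowest located minimum, at B3LYP-D3(BJ)/def2-SVP in the gas phase, with geometries and harmonic frequencies of that level; in this class one molecule passes through the saddle point.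

Zero-point energy is what a molecule's vibrations keep at absolute zero; a barrier takes in its change from starting point to saddle point.

The barrier goes from 9.0 kcal/mol in electronic energy to 8.4 kcal/mol with zero-point energy: by -0.6 kcal/mol.

Four in five of 114 counted reactions of the class show a correction from -1.0 kcal/mol to -0.5 kcal/mol, median -0.7 kcal/mol.

Taking 0.7 kcal/mol off the electronic barrier of each of these reactions gave the one with zero-point energy to within 0.3 kcal/mol in at least four cases in five: the margin to keep.

9.0 kcal/mol less 0.7 kcal/mol leaves 8.3 kcal/mol; computed: 8.4 kcal/mol; the gap, 0.1 kcal/mol, lies inside the margin.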